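Question: for the step `C1CC1[N+:9](=[CH2:5])[O-:6].C/[N:3]=[CH:2]/CC(F)(F)F>>C[N:3]1[O:6][N:9](C2CC2)[CH2:5][C@@H:2]1CC(F)(F)F`, which bonds change, what does the transition state look like, and how high is the barrier?

Two bonds have to form, C5-C2 and O6-N3, and no bond is drawn as breaking. The drawn C5-N9 double bond drops to a single bond, and the drawn C2-N3 double bond drops to a single bond. The product ring has five atoms: N3, O6, N9, C5 and C2. As for the groups, N9 carries a positive formal charge and a cyclopropyl group, O6 carries a negative formal charge, N3 carries a methyl group, C5 carries two hydrogens, and C2 carries a methylene that bears the trifluoromethyl group.

As drawn, from left to right, this step is a 1,3-dipolar cycloaddition of a nitrone to an imine. This way round is one of two ways in which these two partners could add; calculation alone does not settle which way such partners take in an experiment. Partner A is `[CH2:5]=[N+:9]([O-:6])C1CC1`, which bears C5, O6 and N9, and partner B is `C/[N:3]=[CH:2]/CC(F)(F)F`, which bears C2 and N3. Bond orders are Wiberg bond orders in the IAO basis and charges are IAO charges, at B3LYP-D3(BJ)/def2-SVP.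

How long are the two new bonds at the saddle point? The optimised structure has C5-C2 at 1.91 Å and O6-N3 at 2.20 Å at the transition state. For comparison, the path ends with a C5-C2 distance of 1.56 Å at the product end of the path and an O6-N3 distance of 1.46 Å.

Which of the two has come further? The bond order of O6-N3 at the transition state, 0.32, is smaller than that of C5-C2, 0.55. C5-C2 has covered 57% of the way to its product bond order at the transition state, and O6-N3 has covered 35% of the way to its product bond order. At the transition state, C5-C2 is further along than O6-N3. The saddle point has a single imaginary frequency of 435i cm-1, and C5-C2 makes up 81% of the stretching of the two forming bonds in the imaginary mode.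

Where between the two ends does this structure lie? In the calculation, this is a central transition state, and the path runs in one stage.

Which partner gives up charge? Partner A has given up 0.11 e of charge at the transition state, and partner B has taken up 0.11 e of charge at the transition state.

Energies come next. The level is ωB97M-V/def2-TZVP//B3LYP-D3(BJ)/def2-SVP in the gas phase, the energies are given in electronic energy and a barrier is counted from the separated molecules, unless something else is named.

What does it cost to bend each partner into shape? The electronic distortion energy of partner B at B3LYP-D3(BJ)/def2-SVP in the gas phase, 17.5 kcal/mol, is smaller than that of partner A, 21.9 kcal/mol. Between the bent partners, the calculation finds an electronic interaction energy of -17.1 kcal/mol between the two distorted partners at the transition state at B3LYP-D3(BJ)/def2-SVP in the gas phase.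

How high is the barrier? The calculation gives a barrier of 28.2 kcal/mol above the separated molecules, in electronic energy at ωB97M-V/def2-TZVP//B3LYP-D3(BJ)/def2-SVP in the gas phase.

Where does the step end? It closes with a reaction energy that comes to -2.2 kcal/mol between the separate, relaxed molecules of the two sides, in electronic energy at ωB97M-V/def2-TZVP//B3LYP-D3(BJ)/def2-SVP in the gas phase. The path computed for this step runs through the endo saddle point.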